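The reaction as drawn is `Clc1c(-n2nc(SC)c3c2nc([nH]c3=O)[C@H:6]([CH3:3])[O:8][C:7](=[O:5])C)c(cc(c1)Cl)Cl>>Clc1cc(Cl)cc(c1-n1c2c(c(n1)SC)c([nH]c([CH:6]=[CH2:3])n2)=O)Cl.[OH:5][C:7](=[O:8])C`.

On the left, C6 is the carbon that carries the acetate. Its four neighbours are a hydrogen, the methyl carbon C3, the oxygen O8 and a ring carbon, which stands between a bare ring nitrogen and a ring nitrogen bearing hydrogen. That ring carbon belongs to a fused core. The core is a six-membered ring with a carbonyl group, fused to a five-membered ring that bears a methylthio group and a trichlorophenyl group. O8 is bonded to C7, the carbonyl carbon of the acetate, and O5 is the carbonyl oxygen on C7. H3 is one of the three hydrogens on C3.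

What do the two sides of the drawing demand? The reaction is a loss of acetic acid from an acetate. O5-H3 forms, while C6-O8 and C3-H3 break. On the right, C6-C3 turns into a double bond. In the acetic acid, C7-O5 turns into a single bond and O8-C7 rises to a double bond. The oxygen that parts from C6 is a different atom from the oxygen that takes up H3.

Two measures describe the saddle point, length and bond order, and the Wiberg bond orders come from GFN2-xTB.

How long are the breaking bonds before any change? The reactant has a C6-O8 separation of 1.44 Å at the path's reactant end and a C3-H3 distance of 1.09 Å at the path's reactant end. And at the saddle point? The optimised structure has lengths of 1.34 Å for O5-H3 and 2.01 Å for C6-O8 and 1.29 Å for C3-H3 at the saddle. The acetic acid among the products has O5-H3 at 0.97 Å at the path's end.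

What bond orders go with the lengths at the saddle point? The calculation assigns a bond order of 0.33 for O5-H3 at the saddle, a bond order of 0.31 for C6-O8 and a bond order of 0.47 for C3-H3.

What of the remaining bonds around the acetate and the two carbons? Around C7, the saddle point has a bond order of 1.45 for C7-O5 and a bond order of 1.45 for O8-C7. On the carbon side comes a bond order of 1.40 for C6-C3.

How high is the barrier, and where do the products lie? The measure is gas-phase electronic energy, from the path's first minimum. The source of energies and structures is OrbMol v2, which is a neural network potential. The potential imitates ωB97M-V in def2-TZVPD. Electronic energies were corrected by a small network taught on related steps at the potential's target DFT level. For this step the calculation arrives at an activation barrier of 50.6 kcal/mol. On the product side stands a reaction energy of 8.7 kcal/mol from start to end of the path, with the products together as one complex. The barrier belongs to a single starting conformer. Zero-point energy is missing from the electronic energies, while a hydrogen moves in this step. A hydrogen bond that is not drawn joins a hydrogen on nitrogen to O8 at the end.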